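A: The forecaster thought of a very strong acylating agent on seeing this reaction: `C=C(C)[C@@]1([OH:6])[C@H](OC)[C@H](OC)CO[C@]12CO2.Cn1cc[n+:5]([C:3](C)=O)c1.CC(C)C(=O)[O-:9]>>C=C(C)[C@@]1([O:6][C:3](C)=O)[C@H](OC)[C@H](OC)CO[C@]12CO2.CC(C)C(=O)[OH:9].Cn1cc[n:5]c1`. It reasoned that the ring of the acetyl methylimidazolium was a superb leaving group. What happens here is an acyl transfer from an acyl imidazolium ion to an alcohol, with a carboxylate taking the proton. The forecaster saw the structures, the changing bonds, the method and the questions, and no number.

B: What did it make of the energy?

A: It reasoned that the step should be clearly downhill since the charges would be neutralised. The forecaster expected the isobutyrate to be a much stronger base in the gas phase. It expected proton removal to run ahead of the new carbon-oxygen bond or alongside it, with strong alkoxide character on the alcohol oxygen. Those factors should favour a low barrier.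

B: And against that?

A: The forecaster argued that the ion pair would be strongly stabilised in the reactants and that this attraction would be partly given up. It reasoned that the approach to C3 would cost something at a tertiary carbinol centre flanked by the isopropenyl group, the spiro epoxide and a methoxy-bearing carbon. It also expected the proton transfer to need a compact arrangement. These pulls would meet in its one figure for the barrier.

B: And the two bonds at C3?

A: The forecaster reasoned that a leaving group so good would barely bind any tetrahedral adduct. It expected C3-N5 to be stretched beyond a value it judged long in the reactant. It expected O6-C3 to be fairly long, for an exothermic step with a somewhat early attack.

B: How high is the barrier?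

A: Both energies and geometries are those of OrbMol v2 (a neural network potential). The potential imitates ωB97M-V with def2-TZVPD. The electronic energies were corrected by a small network trained on similar steps at the potential's target DFT level. Counting starts at the path's first minimum, with gas-phase electronic energy; in that minimum the molecules lie together as one complex. This step carries an energy change of -7.9 kcal/mol, from one end of the path to the other, where the products lie together as one complex. Next comes a barrier of 12.3 kcal/mol. The blind guess of 12.0 kcal/mol for the barrier was 0.3 kcal/mol too low. Just one starting conformer and arrangement of the partners was followed.

B: Where does H6 sit?

A: The optimised structures give an O6-H6 separation of 1.01 Å at the start of the path, then an O6-H6 distance of 1.55 Å in the transition structure. Beside it stands an H6-O9 distance of 1.03 Å in the transition structure, and then comes an H6-O9 distance of 0.98 Å at the end of the path. Wiberg bond orders come from GFN2-xTB. Here the calculation shows an O6-H6 bond order of 0.13 in the transition structure and an H6-O9 bond order of 0.71.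

B: And at N5?

A: The computed bond shows a C3-N5 bond order of 0.83. Its distances are a C3-N5 distance of 1.45 Å in the path's first minimum and a C3-N5 distance of 1.51 Å in the transition structure. The guess of 1.62 Å for C3-N5 lay 0.11 Å too long.

B: And the new bond to O6?

A: The computed structures give an O6-C3 bond order of 0.34 in the transition structure and an O6-C3 distance of 1.36 Å at the path's end. The forming bond stands at an O6-C3 distance of 1.96 Å at the saddle. The guess of 1.80 Å for O6-C3 proved 0.16 Å too short. The electronic energies contain no zero-point energy, and a hydrogen moves in this step. The drawing leaves out a hydrogen bond from the former H6 to a bridging oxygen (three bonds from O6), present at the end. The path ends with the imidazole off the carbon, and a shallow adduct in between cannot be ruled out at the reference level.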